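Faced with `O=C1NC(=O)[C@H](CCC(=O)N2CCN([c:6]3ccc[c:7](-c4ccccc4)[cH:4]3)CC2)N1.[CH3:2]>>O=C1NC(=O)[C@H](CCC(=O)N2CCN([C:6]3C=CC=[C:7](c4ccccc4)[C@@H:4]3[CH3:2])CC2)N1`, the forecaster thought of a methyl radical attacking ring carbon C4. The change drawn is an addition of a small carbon radical to a ring carbon of a six-membered aromatic ring. The substrate carries a five-membered ring with two carbonyl groups, joined through a short chain to an amide on a piperazine ring. That piperazine ring is bonded through nitrogen to C6 of the aromatic ring, and a phenyl group stands on C7. One bond forms, C4-C2, and in the product C6-C4 and C7-C4 are drawn as single bonds.

The forecaster reasoned that the unpaired electron of the product would spread onto C6 and C7. It judged C4 to be the most favourable site on the ring. It argued that C7 should pass spin into the phenyl ring and that the nitrogen lone pair on C6 should add further stabilisation. The forecaster thought both effects would lower the barrier. It expected only part of this stabilisation to be felt at an early transition state. It also thought that the twist of the phenyl ring would limit conjugation there. The forecaster judged the far end of the chain too remote to matter electronically. The forecaster reasoned that the free energy barrier would combine an electronic term for a weakly nucleophilic radical with the entropy cost of joining two separate species. The forecaster concluded that these two terms would yield one figure for the barrier. The forecaster reasoned that an exothermic step should have an early transition state with a long forming bond. It expected C4-C2 there to be slightly longer than at an unactivated ring, since it thought this site activated.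

Barriers start from the separate molecules, in gas-phase free energy (1 atm, 298 K, Grimme's treatment of low modes). Both geometries and energies were obtained with OrbMol v2, a neural network potential.

The addition of the radical to the ring has a barrier that comes to 17.1 kcal/mol. The blind guess of 16.0 kcal/mol for the barrier was 1.1 kcal/mol too low. For the overall step the calculation yields a -6.3 kcal/mol reaction energy between the separated, relaxed molecules of the two sides. The path was followed from one starting conformer.

Now the geometry of the ring. The bond toward the nitrogen-bearing carbon appears as C6-C4 at 1.40 Å at the path's reactant end, C6-C4 at 1.43 Å at the saddle and C6-C4 at 1.51 Å at the path's end. The bond toward the phenyl-bearing carbon appears as C7-C4 at 1.39 Å at the path's start, C7-C4 at 1.41 Å at the saddle and C7-C4 at 1.51 Å at the product end of the path. The new bond in the product has C4-C2 measuring 1.55 Å at the product end. The optimised saddle point has C4-C2 measuring 2.20 Å in the transition state. The forecast of 2.31 Å for C4-C2 came out 0.11 Å too long. The potential was trained to match ωB97M-V/def2-TZVPD. A fit to DFT on steps of this kind raised the energy of the separated reactants by four tenths of a kcal/mol.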